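Look at what sits on the reacting atoms in `C1CC1[C:2]#[N+:1][O-:5].Cl[CH:6]=[CH2:3]>>Cl[C@@H:6]1[C:2](C2CC2)=[N:1][O:5][CH2:3]1`. On the left, C2 carries a cyclopropyl group and is triply bonded to N1. N1 bears the positive charge, and O5 on it bears the negative one. In the alkene, C6 carries the chlorine and C3 is the bare methylene end. Which bonds must change? Two new bonds form, C2-C6 and O5-C3, C6-C3 drops to a single bond, and C2-N1 drops to a double bond. The product holds a ring of five atoms.

As drawn, from left to right, this step is a 1,3-dipolar cycloaddition of a nitrile oxide to an alkene.

What would you forecast from these structures alone? The forecaster reasoned that the chlorine would polarize the alkene and make C3 the nucleophilic end. The forecaster expected a small cost from joining C3 to oxygen instead of to the carbon of the dipole. The cyclopropyl group was thought to change the barrier only slightly. The forecaster reasoned that trading one carbon-carbon pi bond and one carbon-nitrogen pi bond for two sigma bonds would release energy, and that relief of the linear dipole would add to it. The chlorine on the ring carbon should trim that release slightly.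

How high is the barrier, then? What follows is electronic energy at ωB97M-V/def2-TZVP on geometries from B3LYP-D3(BJ)/def2-SVP in the gas phase, with each barrier counted from the separated molecules, wherever nothing else is named. The calculation arrives at a barrier of 14.3 kcal/mol at ωB97M-V/def2-TZVP//B3LYP-D3(BJ)/def2-SVP in the gas phase, in electronic energy, above the separated molecules. The blind forecast of 13.5 kcal/mol for the barrier in electronic energy above the separated molecules at ωB97M-V/def2-TZVP//B3LYP-D3(BJ)/def2-SVP in the gas phase lies 0.8 kcal/mol under the calculated value and counts as a hit.

Where else can you start the count? The two partners also form a complex, and that minimum is a starting point of its own. That start gives a barrier of 18.1 kcal/mol at ωB97M-V/def2-TZVP//B3LYP-D3(BJ)/def2-SVP in the gas phase, in electronic energy, above the complex of the two partners. Now turn to the level on which the geometries were optimised. Counted from the complex of the two partners the barrier in electronic energy at B3LYP-D3(BJ)/def2-SVP in the gas phase is 5.7 kcal/mol higher than counted from the separated molecules. One caution: in a basis of this size each partner borrows the other's basis functions once the two are close, which lowers the complex and the transition state by a few kcal/mol against the separated molecules (basis-set superposition).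

What happens if you keep the structures and change the method? With the saddle point and the minima on both sides kept as optimised at B3LYP-D3(BJ)/def2-SVP, the barrier in electronic energy above the separated molecules in the gas phase comes to 10.0 kcal/mol at B3LYP-D3(BJ)/def2-SVP, 8.7 kcal/mol at B3LYP-D3(BJ)/6-31G(d), 15.0 kcal/mol at M06-2X/6-311+G(d,p), 14.0 kcal/mol at ωB97X-D/def2-SVP and 14.3 kcal/mol at ωB97M-V/def2-TZVP. Take the shifts against the geometry's own level one at a time. First, from B3LYP-D3(BJ)/def2-SVP to B3LYP-D3(BJ)/6-31G(d)//B3LYP-D3(BJ)/def2-SVP the barrier, counted from the separated molecules, falls by 1.3 kcal/mol; both barriers are in electronic energy in the gas phase. Next, from B3LYP-D3(BJ)/def2-SVP to ωB97X-D/def2-SVP//B3LYP-D3(BJ)/def2-SVP the barrier, counted from the separated molecules, rises by 4.0 kcal/mol; both barriers are in electronic energy in the gas phase. Third, from B3LYP-D3(BJ)/def2-SVP to M06-2X/6-311+G(d,p)//B3LYP-D3(BJ)/def2-SVP the barrier, counted from the separated molecules, rises by 5.0 kcal/mol; both barriers are in electronic energy in the gas phase.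

And a surrounding medium? Begin with the first continuum model. At B3LYP-D3(BJ)/def2-SVP, in electronic energy, a conductor-like polarizable continuum model of toluene in place of the gas phase moves the barrier, counted from the separated molecules, by 0.9 kcal/mol: the two values count as about the same. Its companion model comes next. At B3LYP-D3(BJ)/def2-SVP, in electronic energy, the SMD (solvation model based on density) continuum model of toluene in place of the gas phase raises the barrier, counted from the separated molecules, by 1.2 kcal/mol. Now the second solvent. At B3LYP-D3(BJ)/def2-SVP, in electronic energy, a conductor-like polarizable continuum model of acetonitrile in place of the gas phase raises the barrier, counted from the separated molecules, by 1.7 kcal/mol. The other model gives its own figure: at B3LYP-D3(BJ)/def2-SVP, in electronic energy, the SMD (solvation model based on density) continuum model of acetonitrile in place of the gas phase raises the barrier, counted from the separated molecules, by 1.3 kcal/mol.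

Where does the step lead? The path has a -44.7 kcal/mol reaction energy at ωB97M-V/def2-TZVP//B3LYP-D3(BJ)/def2-SVP in the gas phase, in electronic energy, between the minima at the two ends of the path. The geometry's own method gives a -37.3 kcal/mol reaction energy at B3LYP-D3(BJ)/def2-SVP in the gas phase, in electronic energy, between the minima at the two ends of the path. The separated species give a -48.4 kcal/mol reaction energy at ωB97M-V/def2-TZVP//B3LYP-D3(BJ)/def2-SVP in the gas phase, in electronic energy, between the separate, relaxed molecules of the two sides. The blind forecast of -44.0 kcal/mol for the reaction energy in electronic energy between the separate, relaxed molecules of the two sides at ωB97M-V/def2-TZVP//B3LYP-D3(BJ)/def2-SVP in the gas phase lies 4.4 kcal/mol over the calculated value.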